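`C/[CH:8]=[CH:4]/[CH:1]=[CH:2]/Cl.FC(F)(F)[CH:3]=[O:6]>>C[C@H:8]1[CH:4]=[CH:1][C@@H:2](Cl)[O:6][C@H:3]1C(F)(F)F`

`CO/[CH:2]=[CH:1]/[CH:4]=[CH:8]/C.FC(F)(F)[CH:3]=[O:6]>>CO[C@H:2]1[CH:1]=[CH:4][C@@H:8](C)[C@@H:3](C(F)(F)F)[O:6]1`

One class holds both reactions shown: taken from left to right as drawn, either one is a hetero-Diels-Alder reaction of a diene with a heterodienophile.

The single change between the two structures stands on C2: the chloro member has a chlorine atom there, the methoxy member a methoxy group, bonded to C2 through its oxygen. On the left-hand side of each reaction stand two separate molecules. One is an open chain of four carbons in the sequence C8, C4, C1, C2, with a methyl group on C8. The other is an aldehyde whose carbon C3 bears a trifluoromethyl group and is double-bonded to O6. On the right-hand side of each reaction stands one molecule, a six-membered ring of C8, C4, C1, C2, O6 and C3. The new bonds, the same in both members, are C8-C3 and C2-O6. The double bonds C8-C4, C1-C2 and C3-O6 each drop to a single bond, and C4-C1 rises to a double bond. The changed group therefore stands directly on an atom whose bonds change: on the left-hand side C2 is an end of the chain, and on the right-hand side it is a ring carbon bonded to O6. The bond between the group and C2 is drawn alike on both sides.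

Structures are not part of the comparison: reactants and products are those of B3LYP-D3(BJ)/def2-SVP, and so are the harmonic frequencies; the level B3LYP-D3(BJ)/def2-SVP and the gas phase are common to the four reaction energies; for both members the reaction energy is taken between the separate, relaxed molecules of the two sides, right-hand side less left-hand side; two reaction energies within 1.0 kcal/mol of each other are too close to call; otherwise the more negative one is named as the lower; each free energy is that of ideal gases at 1 atm and 298.15 K; a product that is one molecule has less free motion than the two reactants had, and only the free energy counts that loss of entropy. Taken in electronic energy, the reaction energy is -33.6 kcal/mol in the chloro member's case and -34.3 kcal/mol in the methoxy member's, 0.7 kcal/mol from each other: no lower member is named. The chloro member's reaction energy in free energy amounts to -12.9 kcal/mol, the methoxy member's to -14.0 kcal/mol, so that the methoxy member lies 1.1 kcal/mol lower. On paper, the methoxy member's reaction forwards and the chloro member's backwards add up to an exchange, whose energy is the methoxy member's reaction energy less the chloro member's. The shifts from electronic energy to free energy are +20.7 kcal/mol (the chloro member) and +20.3 kcal/mol (the methoxy member); the difference between the two changes by 0.4 kcal/mol, from -0.7 kcal/mol to -1.1 kcal/mol. Within the class (479 counted pairs from 470 reactions), the median shift of a reaction energy is 18.9 kcal/mol in size, the median change of a difference 0.3 kcal/mol; eight in ten differences change by 0.7 kcal/mol or less; 337 pairs can be ranked in electronic energy, and in free energy the ranking is unchanged in 317, reversed in none and lost, as too close, in 20; this pair was itself counted. Given a further pair from this class, the difference in electronic energy serves as the estimate in free energy, to within 0.7 kcal/mol eight times out of ten; in 317 of the 337 ranked pairs the lower member stays the same; the 0.3 kcal/mol of a difference compares with 18.9 kcal/mol for a reaction energy on its own: at least double; the counts compare one setting with the other and give no verdict on the harmonic treatment. This pair's own difference changes by 0.4 kcal/mol between the two settings, within the rule's 0.7 kcal/mol; no ranking can be given in electronic energy; in free energy the methoxy member is the lower.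

How often such an estimate holds was counted on some computed cases of the class; for further cases it may hold less often.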